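`N1(c2c(Cl)cc(cc2)Cl)N=C(C[C@@H]1c1cccs1)C[NH:4][N:3]1[CH2:7][CH2:5][O:1][CH2:6][CH2:2]1`

Start with what hangs on the ring you asked about: N3 carries N4, a nitrogen bearing a hydrogen, and N4 leads through a methylene to a pyrazoline ring. That pyrazoline holds a thiophene on its stereocentre and a dichlorophenyl group on a ring nitrogen, and the carbon bearing the side chain is double-bonded to the other ring nitrogen. Here is the whole molecule: `N1(c2c(Cl)cc(cc2)Cl)N=C(C[C@@H]1c1cccs1)C[NH:4][N:3]1[CH2:7][CH2:5][O:1][CH2:6][CH2:2]1`.

The step is a morpholine ring leaving its chair. The atoms that travel are C2-C6-O1-C5-C7-N3, which is the entire ring, with N3 bonded back to C2 to close it. O1 stands across the ring from N3. C2 and C7 are the methylenes beside N3, and C6 and C5 are the methylenes beside O1. The side chain leaves from N3 alone, and the morpholine holds no stereocentre of its own.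

Behind geometries and energies stands OrbMol v2, a neural network potential. The drawing leaves several questions open. Where does N4 stand on the ring? What shape does the ring reach at the end? Does it pucker deeper along the way, and does N3 keep its pyramid? What does the move cost?

Take the shapes first. In the chair, N4 on N3 is equatorial. The ring begins as a chair and finishes as a twist-boat. The ring's puckering amplitude reads 0.60 Å in the transition state, against 0.57 Å in the chair and 0.75 Å in the twist-boat. At the saddle point the sum of the three bond angles at N3 comes to 330°; it is about 335° in the chair and about 335° in the twist-boat.

Now turn to the energies, and begin with their footing. The potential imitates ωB97M-V/def2-TZVPD. Keep that origin in mind as you read the next figures. Gas-phase electronic energy is meant, counted from the starting form. The ring makes a climb of 11.3 kcal/mol to the saddle point. The path started from one initial conformer. Counted from the start, the final form is 7.5 kcal/mol higher. The twist-boat then faces a barrier of 3.8 kcal/mol for the way back. This is the first leg of a ring inversion; the way on to the other chair was not computed.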